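What can be read off the drawing before any number is asked for? The reactant is `CCC(=O)/[CH:2]=[CH:1]/[O:9][CH2:8]/[CH:6]=[CH:5]\C`. C2 carries the ketone group with its ethyl tail and is double-bonded to C1. C1 is joined to the ether oxygen O9, and O9 to the methylene carbon C8. C8 is joined to C6, which is double-bonded to C5, and C5 bears a methyl group, drawn cis. The product is `CCC(=O)[C@@H:2]([C@H:5](C)[CH:6]=[CH2:8])[CH:1]=[O:9]`. Comparing the two drawings, C2-C5 forms and O9-C8 breaks. C1-O9 rises to a double bond, as does C8-C6, while C2-C1 drops to a single bond and so does C6-C5. At the transition state the reacting atoms make a ring of six atoms, in the boat shape, with the ketone group s-trans.

What would one say from the structures alone? The forecaster reasoned that a cyclic shift of this kind should pass through one saddle, so the path would run in one stage. It argued that the ketone group on C2 polarises the array, so that the oxygen could take up charge while the allyl part would become somewhat cation-like. The carbon-oxygen bond was therefore expected to change before the new carbon-carbon bond, and the saddle was expected to be central. For the height, the forecaster thought that the ketone group would help somewhat, that the boat shape would cost something against a chair, and that the cis methyl group on C5 would also need room in the boat.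

What has to be fixed before any of this can be tested? The conventions: the level is B3LYP-D3(BJ)/def2-SVP in the gas phase and the energies are given in electronic energy, unless something else is named; a barrier is counted from the minimum at the reactant end of the path. For the bonds, charges are IAO charges and bond orders are Wiberg bond orders in the IAO basis.

Where is the top of the path, and how do the two sigma bonds stand there? In the calculation, at 40% of the stretch of the path in which the bonds change the electronic energy at B3LYP-D3(BJ)/def2-SVP in the gas phase is 30.1 kcal/mol above the minimum at the reactant end of the path, with C2-C5 at 2.49 Å (bond order 0.23), O9-C8 at 2.08 Å (0.31). On the location of the saddle, the blind forecast that the transition state would be central holds: judged by how far the bond changes have come, the transition state is central.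

How high is the climb? Along this path the molecule has to cross a barrier of 30.1 kcal/mol in electronic energy above the minimum at the reactant end of the path at B3LYP-D3(BJ)/def2-SVP in the gas phase. A single-point energy on the same geometry yields a barrier of 36.6 kcal/mol in electronic energy above the minimum at the reactant end of the path at ωB97M-V/def2-TZVP//B3LYP-D3(BJ)/def2-SVP in the gas phase. As to the height, the blind forecast of 31.0 kcal/mol for the barrier in electronic energy above the minimum at the reactant end of the path at B3LYP-D3(BJ)/def2-SVP in the gas phase came out 0.9 kcal/mol too high, which counts as a hit.

Which of the two bonds moves ahead of the other? The blind forecast that O9-C8 would change before C2-C5 along the path holds: along the path C2-C5 lags behind O9-C8.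

Does anything interrupt the way to the product, a second act after the top? The forecast that the path would run in one stage holds: the path has a single stage.

What remains to be looked at is the product end, where the new carbon-carbon contact and the old ether link can be inspected once again: at 96% of the stretch of the path in which the bonds change the electronic energy at B3LYP-D3(BJ)/def2-SVP in the gas phase is 7.4 kcal/mol above the minimum at the reactant end of the path, with C2-C5 at 1.71 Å (bond order 0.85), O9-C8 at 2.56 Å (0.02).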